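Here is your molecule: `c1c[c:7](-[c:2]2cn[o:5][c:9]2-[c:6]2[c:1]3[cH:8]cccc3c(c[cH:4]2)OC)ccc1Cl`. Put your finger on the methoxy group and walk inward. Its oxygen hangs on a carbon of the naphthalene, and from that carbon you step along the ring, past an unlabelled carbon with its hydrogen, to C4, which carries H4. The next atom is C6, and here the walk leaves the naphthalene: C6 is bonded to C9, an atom of the isoxazole ring. That bond, C9-C6, is your moving part. The motion is a biaryl-type turn through the plane. Now look at what flanks it. Next to the axis, C2 bears an aryl ring, O5 is bare, C1 belongs to a fused ring and C4 bears a hydrogen. The aryl ring is a chlorophenyl ring, joined through C7, and the carbon beside C1 carries H8. OrbMol v2 (a neural network potential) produced both geometries and energies.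

What does the drawing leave open? Start with this: which atoms have to pass each other? Going through the plane brings C2 past C4 and O5 past C1. How far do the ring planes travel? At the transition state the angle between the two ring planes comes to 0°; it is about 55° at the start and about 55° at the end. Which way round does the saddle point set the rings? The torsion angle C2-C9-C6-C1 is 180° at the saddle. Which contacts should you watch on the way through? At the saddle point, where C2 meets C4, C7···H4 is down to 2.32 Å, and at the saddle point, where O5 meets C1, O5···H8 is down to 2.06 Å. Does the axis itself give way? C9-C6 is 1.47 Å at all three points. And the angle at C6? The angle C9-C6-C4 goes from 119° through 117° in the transition state to 119°. Does the chlorophenyl ring sit still during all this? A turn about C2-C7 comes with the motion.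

You have the shapes, and the energies come from the same calculation. The potential was trained to match ωB97M-V/def2-TZVPD. Keep that in mind as you read the figures that follow. What does the passage cost? Energies are gas-phase electronic energy, counted from the starting form. The path climbs to a saddle point 4.9 kcal/mol above the start. A single initial conformer underlies the barrier. Where does the walk finish? The end lies at 0.0 kcal/mol against the start, which counts as level. One last note on the route you have just followed. A second flat form, C2 beside C1, was left out.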